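`c1cc2c[c:2]([c:6]([cH:3]c2cc1)-[n:12]1[c:11]([cH:8]c([n:9]1)C(F)(F)F)[C:5]([NH:7]c1c(F)cc(cc1)C1=NCCN1C)=[O:10])[F:4]`

The molecule is a chain of rings: a naphthalene carrying fluorine F4 on C2, a pyrazole carrying a trifluoromethyl group, a fluorinated benzene ring, and an imidazoline carrying a methyl group on nitrogen. Naphthalene carbon C6 is bonded directly to pyrazole nitrogen N12. Pyrazole carbon C11 is bonded to the amide carbon C5, and amide nitrogen N7 leads to the benzene ring, which holds the imidazoline on its opposite side. `c1cc2c[c:2]([c:6]([cH:3]c2cc1)-[n:12]1[c:11]([cH:8]c([n:9]1)C(F)(F)F)[C:5]([NH:7]c1c(F)cc(cc1)C1=NCCN1C)=[O:10])[F:4]` The moving part is the N12-C6 bond, about which the naphthalene turns against the pyrazole. What happens here is a rotation about the bond that joins two aromatic rings, through the plane. Around N12-C6, C11 bears an acyl carbon, N9 is bare, C2 bears a fluorine and C3 bears a hydrogen. At the top C11 faces C3 and N9 faces C2. The source of both geometries and energies is a neural network potential, OrbMol v2.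

The forecaster judged this passage the easier of those available, as the amide side met only the small H3 while F4 faced the bare N9. It still did not think the passage cheap, for the carbonyl carbon C5 and its neighbours pressed against H3 and the peri region of the naphthalene. To relieve that contact, it reasoned, the amide had to turn well out of the pyrazole plane, giving up conjugation with the ring, while the N12-C6 bond and its angles splayed. It added a smaller penalty for the lone pair on N9 repelling the lone pairs of F4, and allowed that regained conjugation between the rings in the flat form returned only a little of the cost. For the start it pictured strongly twisted rings short of perpendicular, with the amide and the fluorine pushing toward a right angle while residual conjugation and contact between the amide and the aryl face held the angle back. Summing the contact, the fluorine repulsion and the lost amide conjugation, less the regained ring conjugation, it committed to a single barrier figure.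

Now for the calculation. The potential imitates ωB97M-V with def2-TZVPD. How does the geometry run along the path? The twist about N12-C6 reads 4° at the top, against about 50° at the outset and about 55° at the finish. The dihedral angle C11-N12-C6-C2 measures 172° at the top. N12-C6 moves from 1.42 Å through 1.43 Å at the top to 1.43 Å. Where C11 passes C3, the nearest approach is O10···H3 at 2.16 Å. Where N9 passes C2, the nearest approach is N9···F4 at 2.55 Å. The group joined through C5-C11 turns as well. What does the passage cost? The scale is gas-phase electronic energy, from the first minimum, unless said otherwise. The path makes a climb of 10.9 kcal/mol in electronic energy to the saddle point. The path began from a single initial conformer. The calculation also gives 11.4 kcal/mol as the free energy of activation at 298 K (low modes treated after Grimme). The end minus the start comes to 0.2 kcal/mol in electronic energy, and the two count as level. In free energy at 298 K the end lies at 0.1 kcal/mol against the start.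

The forecast can now be scored. On the barrier in electronic energy the forecaster said 7.5 kcal/mol, which is 3.4 kcal/mol too low. On the twist at the start the forecaster offered 63°, which is about 13° too wide. The passage with C11 facing C2 was not computed.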